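Take the left side of `CC(=O)O[C:2]1=[CH:9][C@H:3](C)[S:8](=O)(=O)[CH2:5]1>>CC(=O)O[C:2](/[CH:9]=[CH:3]/C)=[CH2:5].O=[S:8]=O` and, as with any ring on the bench, look at what sits on it. The ring has five atoms. C3 carries a methyl group and is bonded to S8, and S8 holds two oxygens and is also bonded to the methylene carbon C5. C5 is bonded to C2, which carries the acetoxy group, and C2 is double-bonded to C9, the ring carbon that links back to C3.

Now the right side. C3-S8 breaks and C5-S8 breaks, and the sulfur leaves with its two oxygens. C3-C9 rises to a double bond, C2-C5 rises to a double bond, and C9-C2 drops to a single bond. The acetoxy group stays on C2 and the methyl group stays on C3, in an open chain of four carbons.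

The step drawn here, read from left to right, is a cheletropic loss of sulfur dioxide from a 3-sulfolene to a diene.

The drawings give the bonds and no energies. How high is the saddle point between the two sides? What does the reaction energy come to? And how far do those two numbers differ from one level of theory to another?

The saddle point and the minima on both sides were optimised at B3LYP-D3(BJ)/def2-SVP, and every other level is a single point on those geometries.

What follows is electronic energy at B3LYP-D3(BJ)/def2-SVP in the gas phase wherever nothing else is named, with each barrier counted from the reactant at its lowest located minimum. The calculation places the saddle point at a 19.2 kcal/mol barrier in electronic energy above the reactant at its lowest located minimum at B3LYP-D3(BJ)/def2-SVP in the gas phase. The step as a whole comes with a reaction energy in electronic energy between the separate, relaxed molecules of the two sides at B3LYP-D3(BJ)/def2-SVP in the gas phase that comes to 6.9 kcal/mol.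

Next is B3LYP-D3(BJ)/def2-TZVP, which keeps the functional and changes the basis set. For the saddle point this gives a 22.9 kcal/mol barrier in electronic energy above the reactant at its lowest located minimum at B3LYP-D3(BJ)/def2-TZVP//B3LYP-D3(BJ)/def2-SVP in the gas phase. The step as a whole now comes with a reaction energy in electronic energy between the separate, relaxed molecules of the two sides at B3LYP-D3(BJ)/def2-TZVP//B3LYP-D3(BJ)/def2-SVP in the gas phase that comes to 11.9 kcal/mol. Set against B3LYP-D3(BJ)/def2-SVP, B3LYP-D3(BJ)/def2-TZVP//B3LYP-D3(BJ)/def2-SVP raises the barrier, counted from the reactant at its lowest located minimum, by 3.7 kcal/mol, both in electronic energy in the gas phase.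

One level remains, with a functional and a basis set of its own. Here the saddle point stands at a 27.2 kcal/mol barrier in electronic energy above the reactant at its lowest located minimum at M06-2X/6-311+G(d,p)//B3LYP-D3(BJ)/def2-SVP in the gas phase. For the step as a whole the figure is a reaction energy in electronic energy between the separate, relaxed molecules of the two sides at M06-2X/6-311+G(d,p)//B3LYP-D3(BJ)/def2-SVP in the gas phase that comes to 13.3 kcal/mol. Set against B3LYP-D3(BJ)/def2-SVP, M06-2X/6-311+G(d,p)//B3LYP-D3(BJ)/def2-SVP raises the barrier, counted from the reactant at its lowest located minimum, by 8.0 kcal/mol, both in electronic energy in the gas phase.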